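Which bonds have to be made and broken in `C[C@:3](N)([C:4](=O)O)[NH:6][NH2:8]>>[H]/[N:6]=[C:3](/C)N.O=[C:4](O)[NH2:8]`?

C4-N8 has to be made, C3-C4 and N6-N8 have to be broken, and C3-N6 gains double-bond character. A carbon-nitrogen bond forms, a carbon-carbon bond breaks, a nitrogen-nitrogen bond breaks and a carbon-nitrogen single bond becomes a double bond: this pattern the step shares with the other members of its class, steps that start from one molecule, all from a public data set, all recomputed at one level. Membership goes by the changing bonds and by which of them share an atom, not by what else the molecule bears; the largest member has 9 non-hydrogen atoms.

The reactant is one molecule, an amino acid whose alpha carbon C3 is a stereocentre. C3 bears a methyl group, an amino group, the carboxylic acid carbon C4 and the nitrogen N6. N6 bears one hydrogen and is bonded to N8, a terminal nitrogen with two hydrogens. C4 bears a carbonyl oxygen and a hydroxyl group. The chain N8, N6, C3, C4 has C4 and N8 at its two ends, and these two atoms share no bond in the reactant. The new bond C4-N8 joins them, and at the saddle point the atoms C3, C4, N8 and N6 form a ring of four atoms. Two molecules result. One is carbamic acid, in which C4 now bears N8 in place of C3. The other is acetamidine, in which C3 bears the methyl group, the amino group and a double bond to N6, and N6 bears one hydrogen.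

In this class one molecule passes through the saddle point; its barriers here are measured from the minimum at the reactant end of the path, at B3LYP-D3(BJ)/def2-SVP, on that level's own geometries and harmonic frequencies, the gas ideal at 1 atm, 298.15 K. Zero-point energy, thermal enthalpy and entropy all change on the way up; the first two changes, and minus the temperature times the third, make the electronic barrier a free energy of activation. This step's barrier goes from 66.9 kcal/mol in electronic energy to 64.2 kcal/mol in free energy: by -2.7 kcal/mol. In the 55 steps counted for this class the median correction is -2.7 kcal/mol, four in five from -4.3 kcal/mol to -1.0 kcal/mol; this step's correction lies inside that range. With 2.7 kcal/mol taken off, the electronic barrier met the barrier in free energy within 1.7 kcal/mol in at least four of five counted steps; the same serves for a further step of the class. Here: 66.9 kcal/mol less 2.7 kcal/mol leaves 64.2 kcal/mol, against 64.2 kcal/mol computed: 0.0 kcal/mol apart, inside the margin.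

How often such an estimate holds was counted on some computed cases of the class; for further cases it may hold less often.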